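Every bond stays in place on both sides of this step, and one drawing serves for both ends: `Oc1ccc2c(c1)o[c:12](=[O:8])[c:6](-[c:2]1[cH:9]cc(O)c[c:10]1[Cl:4])[c:7]2[CH2:5][CH3:1]`.

I read it slowly. The left part is a fused system: a benzene ring with a hydroxyl group, joined to a lactone ring. C6 sits in the lactone ring, between C12 and C7. An ethyl group hangs from C7, with C5 as its first carbon and C1 as its end. From C6 a single bond runs to C2, in a second benzene ring. That ring carries a hydroxyl group opposite C2.

No bond forms or breaks: this is a turn about the bond between two aromatic rings, through the flat form.

I need a source for the numbers before I go on.

OrbMol v2 (a neural network potential) produced the energies and structures.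

Now I look at the four atoms flanking the bond. Next to the axis, C12 bears a carbonyl oxygen, C7 bears a methylene carbon, C9 bears a hydrogen and C10 bears a chlorine. I picture the one ring sweeping past the other. In the flat form C7 lines up with C9, and C12 with C10.

A second flat form, C7 beside C10, was left out.

The drawing leaves me with questions. How far do the rings turn between the three points? At the top of the barrier the angle between the two ring planes comes to 7°; it is about 80° in the starting form and about 85° in the final form. The torsion C7-C6-C2-C10 is 174° at the top of the barrier.

Does the joining bond stretch on the way up? C6-C2 keeps the value 1.49 Å from start to end. Does the angle at C6 open? In the starting form the angle C7-C6-C2 is 124°, at the top of the barrier 126°, in the final form 124°.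

Which atoms meet on each edge? On the edge where C7 faces C9, the closest contact at the top of the barrier is H5···H9 at 1.86 Å. Where C12 passes C10, the nearest approach is O8···Cl4 at 2.77 Å.

Does the ethyl group sit still while this happens? I check the chain C1-C5-C7-C6. The torsion angle C1-C5-C7-C6 measures -40° at the top of the barrier. A turn about C5-C7 comes with the motion.

That settles the shape. Before the energies, I note the standard behind the source.

The potential approximates ωB97M-V with def2-TZVPD.

I also fix my reference.

Energies are gas-phase electronic energy, counted from the first minimum, unless noted.

How large is the barrier? The path runs over a saddle point 30.6 kcal/mol above the start in electronic energy.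

The barrier rests on a single initial conformer.

With thermal terms added, I write down 31.6 kcal/mol as the free energy of activation at 298 K (low modes after Grimme).

Do the two ends differ? The end lies at 0.3 kcal/mol in electronic energy against the start, which counts as level. In free energy at 298 K, end minus start is 0.0 kcal/mol.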